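Study notes, one group changed. Start from the drawing: `C1CC1[N+:6](=[CH2:4])[O-:7].C/[CH:5]=[CH:3]/C>>C[C@@H:5]1[CH2:4][N:6](C2CC2)[O:7][C@H:3]1C`. In `[CH2:4]=[N+:6]([O-:7])C1CC1` the cyclopropyl group sits on N6, C4 is a plain methylene end, O7 carries the formal negative charge and N6 the formal positive one. The alkene `C/[CH:5]=[CH:3]/C` has one methyl group on C5 and one on C3. The second member keeps all of that and changes one thing: in `C/[CH:5]=[CH:3]/C(F)(F)F` the group on C3 is trifluoromethyl. Two bonds form, C4-C5 and O7-C3, and the products `C[C@@H:5]1[CH2:4][N:6](C2CC2)[O:7][C@H:3]1C` and `C[C@@H:5]1[CH2:4][N:6](C2CC2)[O:7][C@H:3]1C(F)(F)F` each have a ring of five atoms: N6, C4, C5, C3 and O7. The varied group sits directly on C3, an atom that gains a bond; C5, next to it, carries a methyl group in both members.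

The forecaster reasoned that the nitrone would act through its high-lying filled orbital. With a plain dialkyl alkene the forecaster expected a poor pairing of two electron-rich partners. It expected the trifluoromethyl group to pull electron density out of the double bond and to lower the alkene's empty orbital. The forecaster concluded that the trifluoromethyl member would have the lower barrier, and it guessed a size for the gap.

Unless the sentence names something else, read every energy as electronic energy at ωB97M-V/def2-TZVP on geometries from B3LYP-D3(BJ)/def2-SVP in the gas phase and every barrier as measured from the separated molecules. The blind forecast that the trifluoromethyl member would have the lower barrier holds: the barrier in electronic energy above the separated molecules at ωB97M-V/def2-TZVP//B3LYP-D3(BJ)/def2-SVP in the gas phase for the methyl member, 14.3 kcal/mol, is higher than that for the trifluoromethyl member, 13.1 kcal/mol. On the size of that gap, the blind forecast of 3.0 kcal/mol for the gap by which the trifluoromethyl member would lie below the other, both barriers taken in electronic energy above the separated molecules at ωB97M-V/def2-TZVP//B3LYP-D3(BJ)/def2-SVP in the gas phase, came out 1.8 kcal/mol too large, which counts as a hit. In the calculation, with the trifluoromethyl group in place of the methyl group on C3, the barrier in electronic energy above the separated molecules at ωB97M-V/def2-TZVP//B3LYP-D3(BJ)/def2-SVP in the gas phase of the trifluoromethyl member lies 1.2 kcal/mol below that of the methyl member.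

Next, the transition state of each member, where the reacting atoms form a ring of five atoms. The atom to look at next is C3 itself, the one carrying the changed group. Charges are IAO charges and bond orders are Wiberg bond orders in the IAO basis, at B3LYP-D3(BJ)/def2-SVP. The charge on C3 at the transition state of the methyl member, -0.06 e, is more positive than that at the transition state of the trifluoromethyl member, -0.16 e. O7 is the atom that bonds to C3, and it is the next stop. The charge on O7 at the transition state of the methyl member, -0.46 e, is more negative than that at the transition state of the trifluoromethyl member, -0.42 e. That leaves the carbon end, C4 and C5, and how far each new bond has come. The two members are about the same in the share of its change in bond order that C4-C5 has made, the share of its change in bond order that O7-C3 has made, the charge on C4 and the charge on C5, all at the transition state.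

Where does the step end? In the closed ring, and there the reaction energy in electronic energy between the separate, relaxed molecules of the two sides at ωB97M-V/def2-TZVP//B3LYP-D3(BJ)/def2-SVP in the gas phase for the trifluoromethyl member, -35.0 kcal/mol, is higher than that for the methyl member, -36.3 kcal/mol. Each member also comes with a second barrier: the barrier in electronic energy above the separated molecules at B3LYP-D3(BJ)/def2-SVP in the gas phase for the trifluoromethyl member, 7.3 kcal/mol, is lower than that for the methyl member, 9.0 kcal/mol.

Does the charge on O7 at the transition state go with the barrier in this pair?

In this pair the lower barrier in electronic energy above the separated molecules at ωB97M-V/def2-TZVP//B3LYP-D3(BJ)/def2-SVP in the gas phase goes with the less negative charge on O7 at the transition state.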